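`c1cc([C:4]([CH:7]=[C:10]=[O:8])=[O:5])ccn1.C[C:1](C(F)(F)F)=[O:2]`

A pyridine ring sits on C4, and a methyl group and a trifluoromethyl group sit on C1, in the step as drawn: `c1cc([C:4]([CH:7]=[C:10]=[O:8])=[O:5])ccn1.C[C:1](C(F)(F)F)=[O:2]>>C[C@:1]1(C(F)(F)F)[O:5][C:4](c2ccncc2)=[CH:7][C:10](=[O:8])[O:2]1`. The step drawn here, read from left to right, is a [4+2] cycloaddition of an alpha-oxoketene with a carbonyl compound to a 1,3-dioxin-4-one. The left side holds two molecules. The ketene partner, `[O:8]=[C:10]=[CH:7][C:4](=[O:5])c1ccncc1`, has a ketone at C4, with O5 as its oxygen; the pyridine ring is joined to C4 through the ring carbon opposite the nitrogen. C4 also holds C7, a carbon with one hydrogen. C7 is doubly bonded to C10, and C10 is doubly bonded to O8. The other partner, `C[C:1](=[O:2])C(F)(F)F`, is trifluoroacetone, a ketone whose carbonyl carbon C1 holds O2 by a double bond. The right side holds one molecule, `C[C@@:1]1(C(F)(F)F)[O:2][C:10](=[O:8])[CH:7]=[C:4](c2ccncc2)[O:5]1`, a six-membered ring with two oxygens in it. Two bonds are new: O5-C1 forms, and C10-O2 forms. C1-O2 drops to a single bond. O5-C4 drops to a single bond. C4-C7 rises to a double bond. C7-C10 drops to a single bond. C1 now bears four different groups, namely the two ring oxygens, the methyl group and the trifluoromethyl group, and the drawing gives it one configuration. C10 now carries both O2 and O8 and is the ester carbon of the ring. Both levels are run on one set of geometries, from B3LYP-D3(BJ)/def2-SVP; all energies are electronic energies in the gas phase; a reaction energy is the difference between the separate, relaxed molecules of the two sides. This step's reaction energy is -32.4 kcal/mol at M06-2X/def2-TZVP and -30.5 kcal/mol at ωB97M-V/def2-TZVP: the reaction energy shifts by +1.9 kcal/mol. Over 473 counted steps of this class, the median shift is +1.9 kcal/mol and eight of ten fall between +1.2 kcal/mol and +2.5 kcal/mol; among those counted, this step lies inside that span. With a further step of this class in hand, the reaction energy at ωB97M-V/def2-TZVP is estimated as the one at M06-2X/def2-TZVP plus 1.9 kcal/mol, give or take 0.7 kcal/mol (how far the span above reaches from its median); what the margin covers is the shift's spread among the counted steps, not the error of either level. On this step -32.4 kcal/mol plus 1.9 kcal/mol gives -30.5 kcal/mol, which is the value computed at ωB97M-V/def2-TZVP to the tenth.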